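The bonds to make and break can be read straight from the labelled atoms: `[CH2:3]=[O+:2][O-:8].CC(=O)O[CH:7]=[CH2:1]>>CC(=O)O[C@@H:7]1[CH2:3][O:2][O:8][CH2:1]1`. The step drawn here, read from left to right, is a 1,3-dipolar cycloaddition of a carbonyl oxide to an alkene. The new bonds on the product side are C3-C7 and O8-C1. Neither partner loses an atom, and two double bonds are given up: C3-O2 drops to a single bond, and C7-C1 drops to a single bond. The carbonyl oxide `[CH2:3]=[O+:2][O-:8]` is a chain of three atoms: C3 is a methylene end, O2 in the middle carries the formal plus charge, and O8 at the other end carries the formal minus charge. The alkene `[CH2:1]=[CH:7]OC(C)=O` is vinyl acetate: C1 is its methylene end, and C7 carries one hydrogen and the acetoxy group. The product `CC(=O)O[CH:7]1[CH2:3][O:2][O:8][CH2:1]1` is a single neutral molecule, a saturated five-membered ring made of C7, C3, O2, O8 and C1. Both formal charges are gone from the drawing. C7 now carries a stereo mark in the drawing of the step, but it is not a stereocentre: only the labels tell its two ring branches apart.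

Geometries, harmonic frequencies and energies are all computed at B3LYP-D3(BJ)/def2-SVP in the gas phase; both reaction energies are differences between the separate, relaxed molecules of the two sides, product side less reactant side; throughout this class two molecules become one; each species counts as an ideal gas at 1 atm, 298.15 K. For this step the calculation gives a reaction energy of -66.4 kcal/mol in electronic energy and of -48.4 kcal/mol in free energy: its correction is +18.0 kcal/mol. By itself the entropy term is +13.9 kcal/mol: of two molecules' translation and rotation only one molecule's is left in the product; beside the entropy term stands +4.1 kcal/mol of zero-point energy and thermal enthalpy. Over 22,021 computed steps of every class in which two molecules become one (up to 28 non-hydrogen atoms), +18.1 kcal/mol is the median correction, and from +16.1 kcal/mol to +19.7 kcal/mol lie four in five; without a class to go by, the estimate is the electronic reaction energy plus 18.1 kcal/mol, give or take 2.0 kcal/mol. That count is mostly of cycloadditions, though, and a whole class of any kind can lie outside its margin, often at about 15 kcal/mol. In this class by itself 241 steps are counted: a median correction of +17.9 kcal/mol, with four in five from +17.2 kcal/mol to +18.6 kcal/mol; this step lies inside that range. The reaction energy in free energy of a further step of this class is estimated by its electronic reaction energy plus 17.9 kcal/mol, the margin being 0.7 kcal/mol, as far as that range reaches from the median; the two margins come from how far the corrections scatter; the error of the level itself is in neither. For this step the count of molecules alone leads to -48.3 kcal/mol, the calculation to -48.4 kcal/mol: a gap of 0.1 kcal/mol, inside the count's margin of 2.0 kcal/mol. By the class's rule the estimate is -66.4 kcal/mol plus 17.9 kcal/mol, or -48.5 kcal/mol: a gap of 0.1 kcal/mol to the computed -48.4 kcal/mol, inside that rule's margin of 0.7 kcal/mol; of the two rules neither lands nearer.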